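`C/[N+:5]([O-:1])=[CH:2]/c1ccccc1Cl.CC(=O)[C:3]#[CH:7]`

Five atoms make up the ring in which the bonds change: O1, N5, C2, C7 and C3. Nothing about them is taken on trust here, so the drawing comes in full: `C/[N+:5]([O-:1])=[CH:2]/c1ccccc1Cl.CC(=O)[C:3]#[CH:7]>>CC(=O)[C:3]1=[CH:7][C@@H:2](c2ccccc2Cl)[N:5](C)[O:1]1`

The step drawn here, read from left to right, is a 1,3-dipolar cycloaddition of a nitrone to an alkyne.

What can be checked by eye? On the left, N5 carries a methyl group and the formal positive charge. O1 sits on N5 with the formal negative charge. C2 is double-bonded to N5 and carries one hydrogen and the chlorophenyl ring. In the other molecule, C3 and C7 are the two carbons of the triple bond: C3 carries the acetyl group and C7 a hydrogen. Now the right-hand side. Two bonds form, C2-C7 and O1-C3. C2-N5 drops to a single bond. C7-C3, triple on the left, stands as a double bond in the ring on the right. N5 and O1 are bonded on both sides of the arrow. So much the drawing settles; it is silent on when each bond changes and on what the change costs.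

For that, two conventions are needed. Here the level is B3LYP-D3(BJ)/def2-SVP in the gas phase, energies are told in electronic energy and a barrier is measured from the complex of the two partners, save where something else is named. Charges are IAO charges and bond orders are Wiberg bond orders in the IAO basis.

Take the two new contacts, C2 to C7 and O1 to C3: how far apart are those atoms, and how much bond is there between them, at the opening point worth checking? 24% of the way along the stretch of the path in which the bonds change, the electronic energy at B3LYP-D3(BJ)/def2-SVP in the gas phase lies 13.9 kcal/mol above the complex of the two partners; C2-C7 measures 2.26 Å (bond order 0.21), O1-C3 measures 2.33 Å (0.14).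

Where, then, does the transition state of this ring of O1, N5, C2, C7 and C3 lie? The transition state is reached at 39% of the stretch of the path in which the bonds change.

How high does it stand? The calculation gives a 16.5 kcal/mol barrier at B3LYP-D3(BJ)/def2-SVP in the gas phase, in electronic energy, above the complex of the two partners. Beside it stands an 18.4 kcal/mol barrier at ωB97M-V/def2-TZVP//B3LYP-D3(BJ)/def2-SVP in the gas phase, in electronic energy, above the complex of the two partners.

Is that transition state early or late, and by what measure? Early or late is judged here by the bond orders: on average the two forming bonds have come 34% of their way at the transition state (early under 40%, late over 60%), which makes it early; the place on the way, in per cent of the stretch, is a second measure.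

Do C2-C7 and O1-C3 change together, or one after the other? Along the path C2-C7 changes before O1-C3.

One statement of order deserves a check: where does each of the two bonds reach its midpoint? C2-C7 is half changed at 44% of the stretch of the path in which the bonds change, and O1-C3 is half changed at 62% of that stretch.

What do C2-C7 and O1-C3 measure on the far side of the summit, and what is the energy there? 97% of the way along the stretch of the path in which the bonds change, the electronic energy at B3LYP-D3(BJ)/def2-SVP in the gas phase lies 21.9 kcal/mol below the complex of the two partners; C2-C7 measures 1.55 Å (bond order 0.95), O1-C3 measures 1.46 Å (0.95). The point at 97% of that stretch is not the path's end: its energy stands 15.8 kcal/mol above the minimum at the product end of the path. For the step as drawn, the calculation has a reaction energy of -37.7 kcal/mol at B3LYP-D3(BJ)/def2-SVP in the gas phase, in electronic energy, between the minima at the two ends of the path.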